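Which bonds have to be made and which broken in `N=[C:8](N)[NH2:4].[H]/[N:7]=[CH:1]/C(N)=O>>[H]/N=[C:8](/N)[NH:7][CH:1](C(N)=O)[NH2:4]`? C1-N4 and N7-C8 have to form, C8-N4 has to break, and C1-N7 drops to a single bond. Steps of two public data sets, computed anew, with the same pattern of forming, breaking and order-changing bonds between the same elements make up its class.

Now look at the two molecules you start from. What carries C8? That is guanidine: C8 is a carbon with three nitrogens on it, one of them an imino nitrogen joined by a double bond and bearing one hydrogen, the other two amino groups. N4 is one of those two amino groups, with its two hydrogens. What is the other molecule? It is an imine, with C1 joined to N7 by a double bond. N7 bears one hydrogen. C1 bears one hydrogen and a carboxamide group, attached through the carbonyl carbon of that group.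

How many atoms take part in the bond changes? Four: C1, N7, C8 and N4, and at the transition state these reacting atoms form a ring of four atoms. Does any hydrogen change place? You can count them on the drawn structures: N4 has two in reactant and product alike, N7 has one, and C1 has one.

What is new in the product? N4, still an amino group, now sits on C1, which has become a saturated carbon bearing hydrogen, the carboxamide group, N4 and N7. N7 now links C1 to C8, and C8 bears N7 in the place that N4 held, next to its imino nitrogen and its remaining amino group.

Barriers from the separated molecules, in electronic energy, in the gas phase, on geometries optimised at B3LYP-D3(BJ)/def2-SVP. -0.6 kcal/mol: by so much this step's barrier moves from M06-2X/def2-TZVP, 44.6 kcal/mol, to ωB97M-V/def2-TZVP, 44.0 kcal/mol. In its class, 106 steps computed alike, the same change comes to -0.8 kcal/mol in the median and to between -1.7 kcal/mol and 0.0 kcal/mol in eight of ten: this step lies inside that span. What to allow for on a next step of this class computed alike: 0.9 kcal/mol around the barrier at M06-2X/def2-TZVP with the class's median added, as in eight of ten or more of these steps. For this step the sum is 43.8 kcal/mol and the barrier at ωB97M-V/def2-TZVP 44.0 kcal/mol: 0.2 kcal/mol apart, within the allowance; without the median added the miss is 0.6 kcal/mol; this step is itself among the 106 steps counted.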